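Student: How close can a forecast from the drawn structures alone come to the barrier and the transition state of this fragmentation?

Tutor: Start with what the forecaster could see and what it could not. It had the structures, the list of bonds that change, the level and the medium; it had no number of the calculation. The step as drawn is `[H]/N=[CH:8]\[C:6](C)(C)[C:9](=O)[OH:2]>>C[C:6](C)=[C:9]=O.[H]/N=[CH:8]\[OH:2]`. Read the left side atom by atom. C6 bears two methyl groups and is bonded to both C8, the imine carbon, and C9, the carbon of the acid group. O2 is the hydroxyl oxygen on C9. On the right side O2 sits on C8, in `[H]/N=[CH:8]\[OH:2]`, and C6 and C9 remain joined in a separate molecule, `C[C:6](C)=[C:9]=O`. So C8-O2 forms, C6-C8 breaks and C9-O2 breaks, while C6-C9 rises to a double bond. The reacting atoms C6, C8, O2 and C9 form a ring of four atoms at the transition state.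

The forecaster pictured O2 passing from C9 to C8 across that ring. It reasoned that no hydrogen transfer and no help from the nitrogen lone pair would ease the step. The forecaster judged that a four-centre fragmentation of this sort would demand a great deal of energy. It reasoned that the products would lie well above the reactant, so the transition state should resemble the products. The forecaster expected C9-O2 to be clearly stretched and the new C8-O2 bond to be already fairly short, with the transition state on the late side.

Now to the calculation. What follows is electronic energy at M06-2X/def2-TZVP on geometries from B3LYP-D3(BJ)/def2-SVP in the gas phase wherever nothing else is named, with each barrier counted from the minimum at the reactant end of the path. In the calculation the step carries a barrier in electronic energy above the minimum at the reactant end of the path at M06-2X/def2-TZVP//B3LYP-D3(BJ)/def2-SVP in the gas phase that comes to 82.1 kcal/mol. The blind forecast of 62.0 kcal/mol for the barrier in electronic energy above the minimum at the reactant end of the path at M06-2X/def2-TZVP//B3LYP-D3(BJ)/def2-SVP in the gas phase lies 20.1 kcal/mol under the calculated value. The same path closes with a reaction energy of 30.3 kcal/mol in electronic energy between the minima at the two ends of the path at M06-2X/def2-TZVP//B3LYP-D3(BJ)/def2-SVP in the gas phase.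

Turn next to the two bonds at the oxygen. The bond between the acid carbon and the oxygen starts from C9-O2 at 1.34 Å at the reactant end of the path, and next comes C9-O2 at 1.62 Å at the transition state. The forecast of 1.95 Å for C9-O2 is 0.33 Å longer than the calculated value. The new bond settles as C8-O2 at 1.34 Å at the product end of the path, and the optimised geometry also gives C8-O2 at 1.76 Å at the transition state. The forecast of 1.85 Å for C8-O2 is 0.09 Å longer than the calculated value and counts as a hit. The remaining bond on the list has C6-C8 at 1.55 Å at the reactant end of the path, and then C6-C8 at 2.42 Å at the transition state.

For the electrons in these bonds, charges are IAO charges and bond orders are Wiberg bond orders in the IAO basis, at B3LYP-D3(BJ)/def2-SVP. Take two atoms of the ring in turn. The acid carbon starts with a charge of 0.52 e on C9 at the reactant end of the path, and next comes a charge of 0.42 e on C9 at the transition state. The oxygen that moves has a charge of -0.46 e on O2 at the reactant end of the path, and next comes a charge of -0.46 e on O2 at the transition state.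

Bond orders come next. The new bond has a bond order of 0.48 for C8-O2, and the link between the two carbons of the right-hand molecule has a bond order of 1.37 for C6-C9. The bond order of C6-C8 at the transition state, 0.19, is smaller than that of C9-O2, 0.60.

How far has each bond travelled? C6-C8 stands at 80% of its change in bond order at the transition state, and C9-O2 stands at 46% of its change in bond order. C8-O2 stands at 43% of its change in bond order. Along the path C6-C8 changes before C9-O2, and along the path C8-O2 lags behind C6-C8. Over the whole ring, the three forming and breaking bonds have made 56% of their change in bond order on average at the transition state, with a synchronicity of 0.79 at the transition state. For the look of this saddle point, the blind forecast that the transition state would be late does not hold: this is a central transition state.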